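I read the groups around the reacting atoms in `CN(C)C(=O)[C:1]1=[C:9](C)[N:3](C)[C:6](=[O:8])[C:2]1=[O:10]>>CN(C)C(=O)[C:1](/[C:9](C)=[N:3]/C)=[C:2]=[O:10].[C-:6]#[O+:8]`. The reactant is a five-membered ring. C1 bears the dimethylamide group. C9 bears a methyl group, and N3 bears another. C6 and C2 are neighbouring carbonyl carbons, with O8 on C6 and O10 on C2. I commit to the bonds now. N3-C6 breaks. C6-C2 breaks. C6 leaves with O8 as carbon monoxide, and C6-O8 rises to a triple bond. N3-C9 rises to a double bond. C1-C9 drops to a single bond. C2-C1 rises to a double bond. That leaves `C/N=C(\C)C(=C=O)C(=O)N(C)C` and `[C-]#[O+]`. As drawn, from left to right, this step is a loss of carbon monoxide from a pyrrole-2,3-dione to an imidoylketene.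

What would a forecaster make of this from the structures alone? The forecaster expected carbon monoxide to be an exceptionally stable leaving fragment. It reasoned that the lone pair on N3 would help break N3-C6. It thought the dimethylamide group would stabilise the developing cumulene. It also reasoned that two sigma bonds would have to break in a single transition state. It expected this burden to keep a clear barrier in place. The forecaster thought the ketene and the imine would be reactive, high-energy groups. It expected the opening of the ring to repay only part of that cost. It therefore expected an uphill step in electronic energy.

Now I need a number for the barrier. Unless something else is named, an energy here is an electronic energy at ωB97M-V/def2-TZVP on geometries from B3LYP-D3(BJ)/def2-SVP in the gas phase, and a barrier is counted from the reactant at its lowest located minimum. The climb to the saddle point comes out as a barrier of 46.8 kcal/mol in electronic energy above the reactant at its lowest located minimum at ωB97M-V/def2-TZVP//B3LYP-D3(BJ)/def2-SVP in the gas phase. The blind forecast of 36.0 kcal/mol for the barrier in electronic energy above the reactant at its lowest located minimum at ωB97M-V/def2-TZVP//B3LYP-D3(BJ)/def2-SVP in the gas phase lies 10.8 kcal/mol under the calculated value.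

I go through the kinds of energy, one at a time. Zero-point energy is the vibrational energy that a molecule keeps even at absolute zero. With that term included, the calculation has a barrier of 43.2 kcal/mol in electronic energy with zero-point energy above the reactant at its lowest located minimum at ωB97M-V/def2-TZVP//B3LYP-D3(BJ)/def2-SVP in the gas phase. Enthalpy comes next, and I write down a barrier of 44.1 kcal/mol in enthalpy above the reactant at its lowest located minimum at ωB97M-V/def2-TZVP//B3LYP-D3(BJ)/def2-SVP in the gas phase. Free energy is my next stop, where I note a barrier of 41.5 kcal/mol in free energy (harmonic, 1 atm) above the reactant at its lowest located minimum at ωB97M-V/def2-TZVP//B3LYP-D3(BJ)/def2-SVP in the gas phase. Changing the standard state, I get a barrier of 41.5 kcal/mol in free energy (harmonic, 1 M) above the reactant at its lowest located minimum at ωB97M-V/def2-TZVP//B3LYP-D3(BJ)/def2-SVP in the gas phase. Then I turn to the low modes and reach a barrier of 42.2 kcal/mol in free energy (low modes after Grimme, 1 atm) above the reactant at its lowest located minimum at ωB97M-V/def2-TZVP//B3LYP-D3(BJ)/def2-SVP in the gas phase. A last change of standard state brings a barrier of 42.2 kcal/mol in free energy (low modes after Grimme, 1 M) above the reactant at its lowest located minimum at ωB97M-V/def2-TZVP//B3LYP-D3(BJ)/def2-SVP in the gas phase.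

Now the starting point. Every barrier so far counts from the reactant at its lowest located minimum. The minimum at the reactant end of the path is a zero of its own. From it I count a barrier of 46.9 kcal/mol in electronic energy above the minimum at the reactant end of the path at ωB97M-V/def2-TZVP//B3LYP-D3(BJ)/def2-SVP in the gas phase.

Where does the step lead? I find a reaction energy of 41.1 kcal/mol in electronic energy between the minima at the two ends of the path at B3LYP-D3(BJ)/def2-SVP in the gas phase. I also get a reaction energy of 32.8 kcal/mol in electronic energy between the minima at the two ends of the path at ωB97M-V/def2-TZVP//B3LYP-D3(BJ)/def2-SVP in the gas phase. I reach a reaction energy of 35.6 kcal/mol in electronic energy between the separate, relaxed molecules of the two sides at ωB97M-V/def2-TZVP//B3LYP-D3(BJ)/def2-SVP in the gas phase. The blind forecast of 7.0 kcal/mol for the reaction energy in electronic energy between the separate, relaxed molecules of the two sides at ωB97M-V/def2-TZVP//B3LYP-D3(BJ)/def2-SVP in the gas phase lies 28.6 kcal/mol under the calculated value.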